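Start with the groups drawn on and next to the reacting atoms in `C/[N:2]=[C:7](\c1cc(F)cc(F)c1)[O:1][C:8](C)=O>>C[N:2]([C:7](c1cc(F)cc(F)c1)=[O:1])[C:8](C)=O`. The step drawn here, read from left to right, is a Mumm rearrangement. A methyl group sits on N2. C7 bears a difluorophenyl ring, whose two fluorines stand meta to the bond to C7. C8 is the carbonyl carbon of an acetyl group. No atom carries a formal charge on either side.

The molecule on the left is an open chain in which N2, C7, O1 and C8 are linked in that order, with N2 and C8 three bonds apart. O1 bridges two carbons here: C7, which is double-bonded to N2, and C8. The molecule has one carbonyl group, the one at C8.

The molecule on the right is an imide with two carbonyl groups. N2 holds two acyl groups as well as its methyl group: the acetyl group through C8 and the difluorobenzoyl group through C7.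

The new bond on the product side is N2-C8, between the nitrogen and the acetyl carbon. The bond that is gone is O1-C8, between the bridging oxygen and that same carbon. In the same step, C7-O1 rises to a double bond and C7-N2 drops to a single bond. N2 is bonded to two carbons on the left and to three on the right. O1 is bonded to two carbons on the left and to C7 alone on the right, where it is a carbonyl oxygen.

Energies, geometries and harmonic frequencies alike come from B3LYP-D3(BJ)/def2-SVP, gas phase; a reaction energy here is the product side's energy less the reactant side's, taken between the reactant and the product, each at its lowest located minimum; in this class one molecule becomes another; free energies are for ideal gases at 298.15 K, each species at 1 atm. The electronic reaction energy of this step, -18.4 kcal/mol, becomes -16.4 kcal/mol in free energy: the correction amounts to +2.0 kcal/mol. The number of molecules stays the same, so translation and nearly all rotation carry over: the entropy term alone comes to +1.3 kcal/mol; the rest of the correction, +0.7 kcal/mol, is zero-point energy and thermal enthalpy. Over 14,077 computed steps of every class in which one molecule becomes another (up to 26 non-hydrogen atoms), the corrections have their median at 0.0 kcal/mol; -1.7 kcal/mol to +2.8 kcal/mol holds four in five; a step of an unknown class can go by its electronic reaction energy alone, give or take 2.8 kcal/mol. Set apart as this class, 147 counted steps show a median correction of +1.7 kcal/mol, with +1.0 kcal/mol to +2.3 kcal/mol for four in five; the step told here stands inside that range. The finer rule puts the reaction energy in free energy of a further step of the class at its electronic reaction energy plus 1.7 kcal/mol, margin 0.7 kcal/mol, that range's farthest reach from its median; what the margin covers is the correction's spread, not the error of a reaction energy. On this step the coarser rule adds nothing: -18.4 kcal/mol against -16.4 kcal/mol computed, 2.0 kcal/mol apart, inside the coarser rule's margin of 2.8 kcal/mol. Worked with the class's median, -18.4 kcal/mol plus 1.7 kcal/mol comes to -16.7 kcal/mol, 0.3 kcal/mol from the computed -16.4 kcal/mol, inside the class's margin of 0.7 kcal/mol; the nearer estimate is the class's.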